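I start with what is drawn. In `CC/[N:5]=[N+:1](/C)[O-:3]` an ethyl group sits on N5, and N5 is double-bonded to N1. N1 carries a methyl group and O3, with a formal plus on N1 and a formal minus on O3. In `[CH:8]#[C:4]C(C)=O` an acetyl group sits on C4, and C8 is the bare alkyne end with its hydrogen.

What has to change? N5-C4 forms. O3-C8 forms. The reacting atoms N5, N1, O3, C8 and C4 make a ring of five atoms. N5-N1 drops to a single bond, and C4-C8 goes from triple to double. The product is `CCN1C(C(C)=O)=CON1C`. I commit to that map.

How hard should this be from the structures alone? The forecaster pictured a cycloaddition with N5 and O3 as the ends of a dipole. The forecaster reasoned that the ketone should make the alkyne a better partner. It thought the azoxy unit a sluggish dipole. Breaking up its delocalisation was expected to cost real energy. The forecaster concluded that the barrier would stand clearly above that of a nitrone adding to an alkyne. The forecaster argued that two weak heteroatom single bonds in the ring would limit the gain. The conjugation with the ketone should help somewhat. The forecaster concluded that the reaction would run moderately downhill.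

Now I need an energy scale. What follows is electronic energy at ωB97M-V/def2-TZVP on geometries from B3LYP-D3(BJ)/def2-SVP in the gas phase wherever nothing else is named, with each barrier counted from the separated molecules. How high is the saddle point? The calculation gives a barrier of 20.5 kcal/mol in electronic energy above the separated molecules at ωB97M-V/def2-TZVP//B3LYP-D3(BJ)/def2-SVP in the gas phase. On that height, the blind forecast of 27.0 kcal/mol for the barrier in electronic energy above the separated molecules at ωB97M-V/def2-TZVP//B3LYP-D3(BJ)/def2-SVP in the gas phase lies 6.5 kcal/mol over the calculated value.

Next I compare the two ends of the step. The whole step comes to a reaction energy of -40.2 kcal/mol in electronic energy between the separate, relaxed molecules of the two sides at ωB97M-V/def2-TZVP//B3LYP-D3(BJ)/def2-SVP in the gas phase. The blind forecast of -15.0 kcal/mol for the reaction energy in electronic energy between the separate, relaxed molecules of the two sides at ωB97M-V/def2-TZVP//B3LYP-D3(BJ)/def2-SVP in the gas phase lies 25.2 kcal/mol over the calculated value.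

I keep the same saddle point now and change only the kind of energy. The first stop on that road is a barrier of 21.4 kcal/mol in electronic energy with zero-point energy above the separated molecules at ωB97M-V/def2-TZVP//B3LYP-D3(BJ)/def2-SVP in the gas phase. Enthalpy is my next stop, with a barrier of 20.9 kcal/mol in enthalpy above the separated molecules at ωB97M-V/def2-TZVP//B3LYP-D3(BJ)/def2-SVP in the gas phase. Free energy is the next kind. Going from electronic energy to free energy (harmonic, 1 atm) at B3LYP-D3(BJ)/def2-SVP in the gas phase raises the barrier, counted from the separated molecules, by 13.5 kcal/mol. I write that down as a barrier of 34.0 kcal/mol in free energy (harmonic, 1 atm) above the separated molecules at ωB97M-V/def2-TZVP//B3LYP-D3(BJ)/def2-SVP in the gas phase. The low modes are the next thing to treat. After Grimme I get a barrier of 34.8 kcal/mol in free energy (low modes after Grimme, 1 atm) above the separated molecules at ωB97M-V/def2-TZVP//B3LYP-D3(BJ)/def2-SVP in the gas phase.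

One choice remains. The standard state of a free energy for dissolved molecules is the reference concentration, a solute at unit molarity, at which every species is counted. Moved to that state, the harmonic treatment gives a barrier of 32.1 kcal/mol in free energy (harmonic, 1 M) above the separated molecules at ωB97M-V/def2-TZVP//B3LYP-D3(BJ)/def2-SVP in the gas phase. With low modes after Grimme on that state, I land on a barrier of 32.9 kcal/mol in free energy (low modes after Grimme, 1 M) above the separated molecules at ωB97M-V/def2-TZVP//B3LYP-D3(BJ)/def2-SVP in the gas phase.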